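Start with what sits on the reacting atoms in `C[C@:2]12[C@H](C(N)=O)C[C@H:6]([N:1]=[N:9]1)[N:4]=[N:7]2>>C[C:2]1=[N:9][N:1]=[CH:6]C[C@H]1C(N)=O.[N:4]#[N:7]`. C2 carries a methyl group and is bonded to the carbon that bears the carboxamide group. C6 carries one hydrogen and is bonded to the methylene, which links it to that same carbon. The nitrogen pairs N1-N9 and N4-N7 each bridge C2 and C6 through a double bond.

As drawn, from left to right, this step is a retro-Diels-Alder loss of dinitrogen from the bicyclic adduct of an azine and an alkene.

Which bonds must change? C2-N7 and N4-C6 break, so N4 and N7 leave as dinitrogen. N7-N4 rises to a triple bond, C2-N9 and C6-N1 rise to double bonds, and N1-N9 drops to a single bond. What remains is a six-membered ring.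

What could be said of the energy before any calculation? The forecaster reasoned that dinitrogen is an exceptionally stable fragment to lose. It expected the released electrons to flow into a new conjugated carbon-nitrogen unit, and it thought both features should ease the climb. The forecaster expected a negative reaction energy from the nitrogen triple bond, the loss of the bicyclic skeleton and the conjugated azine. It reasoned that these three should push the same way.

A sceptic first asks what "the barrier" refers to. What follows is electronic energy at ωB97M-V/def2-TZVP on geometries from B3LYP-D3(BJ)/def2-SVP in the gas phase wherever nothing else is named, with each barrier counted from the reactant at its lowest located minimum. On that footing the calculation finds a barrier of 11.7 kcal/mol in electronic energy above the reactant at its lowest located minimum at ωB97M-V/def2-TZVP//B3LYP-D3(BJ)/def2-SVP in the gas phase. The blind forecast of 13.0 kcal/mol for the barrier in electronic energy above the reactant at its lowest located minimum at ωB97M-V/def2-TZVP//B3LYP-D3(BJ)/def2-SVP in the gas phase came out 1.3 kcal/mol too high, which counts as a hit.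

Is that the only number to quote? What does zero-point motion do? The climb comes to a barrier of 9.8 kcal/mol in electronic energy with zero-point energy above the reactant at its lowest located minimum at ωB97M-V/def2-TZVP//B3LYP-D3(BJ)/def2-SVP in the gas phase. And the enthalpy? Here the calculation has a barrier of 10.1 kcal/mol in enthalpy above the reactant at its lowest located minimum at ωB97M-V/def2-TZVP//B3LYP-D3(BJ)/def2-SVP in the gas phase.

The free energy of activation is the free-energy difference between the saddle point and the reactant, the quantity that governs the rate at a given temperature. For this step that quantity is a barrier of 9.3 kcal/mol in free energy (harmonic, 1 atm) above the reactant at its lowest located minimum at ωB97M-V/def2-TZVP//B3LYP-D3(BJ)/def2-SVP in the gas phase. Do the soft vibrations matter? Treated apart, they leave a barrier of 9.4 kcal/mol in free energy (low modes after Grimme, 1 atm) above the reactant at its lowest located minimum at ωB97M-V/def2-TZVP//B3LYP-D3(BJ)/def2-SVP in the gas phase.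

How much hangs on the method, with the structures left untouched? With the saddle point and the minima on both sides kept as optimised at B3LYP-D3(BJ)/def2-SVP, the barrier in electronic energy above the reactant at its lowest located minimum in the gas phase comes to 9.2 kcal/mol at B3LYP-D3(BJ)/def2-SVP, 8.7 kcal/mol at B3LYP/6-31G(d), 11.6 kcal/mol at M06-2X/6-31G(d), 10.4 kcal/mol at M06-2X/def2-TZVP and 11.7 kcal/mol at ωB97M-V/def2-TZVP.

What of a continuum around the molecule? Going from the gas phase to the SMD (solvation model based on density) continuum model of acetonitrile at B3LYP-D3(BJ)/def2-SVP, in electronic energy, moves the barrier, counted from the reactant at its lowest located minimum, by 0.4 kcal/mol, which counts as about the same.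

Where does the step lead? The calculation closes the path with a reaction energy of -38.6 kcal/mol in electronic energy between the minima at the two ends of the path at ωB97M-V/def2-TZVP//B3LYP-D3(BJ)/def2-SVP in the gas phase. The blind forecast of -57.0 kcal/mol for the reaction energy in electronic energy between the separate, relaxed molecules of the two sides at ωB97M-V/def2-TZVP//B3LYP-D3(BJ)/def2-SVP in the gas phase came out 20.0 kcal/mol too low.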